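`C[C:1]1=[C:7](C2CCCC2)[CH2:9]O[CH2:3]1`

H9-H3 has to be made, and H9-C9 and C3-H3 have to be broken, in `C[C:1]1=[C:7](C2CCCC2)[CH2:9]O[CH2:3]1>>C[c:1]1[c:7](C2CCCC2)[cH:9]o[cH:3]1.[H][H]`. The step drawn here, read from left to right, is a loss of dihydrogen from a five-membered ring (a 1,4-elimination across the ring).

What is the reactant? It is a five-membered ring of four carbons and one oxygen. The ring oxygen joins C9 to C3, and both of these are methylene carbons: C9 bears H9 and one further hydrogen, C3 bears H3 and one further hydrogen.

What closes the ring on the other side? C9 is bonded to C7 and C3 to C1, and C7 and C1 share the ring's double bond. C1 bears a methyl group and C7 a cyclopentyl ring.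

Where do the two hydrogens go? H9 leaves C9, H3 leaves C3, and the pair joins as a molecule of dihydrogen.

What becomes of the ring? C9-C7 rises to a double bond, C1-C3 rises to a double bond, and C7-C1 drops to a single bond. The organic product is a furan, in which C9 and C3 each bear one hydrogen.

The geometries come from B3LYP-D3(BJ)/def2-SVP; the barriers, electronic energies in the gas phase, count from the reactant at its lowest located minimum. -1.7 kcal/mol: by so much this step's barrier moves from M06-2X/def2-TZVP, 56.5 kcal/mol, to ωB97M-V/def2-TZVP, 54.8 kcal/mol. In its class the 266 steps computed alike have a median move of -1.1 kcal/mol; eight of ten are found in the span from -1.7 kcal/mol to -0.9 kcal/mol: this step lies at the lower edge of that span. The class's median added to the barrier at M06-2X/def2-TZVP estimates the barrier at ωB97M-V/def2-TZVP for a next step computed alike, 0.6 kcal/mol being the allowance: in eight of ten cases or more a counted step stayed within the allowance. This step's own barriers, 56.5 kcal/mol at M06-2X/def2-TZVP and 54.8 kcal/mol at ωB97M-V/def2-TZVP, differ by 1.7 kcal/mol; counting the median in, the sum is 55.4 kcal/mol, the distance 0.6 kcal/mol: within the allowance. This step is itself among the 266 steps counted.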